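What becomes of the four-membered ring in this reaction, and how high is the barrier on the way there?

Start with the drawing: `C[C@:5]1(c2ccccc2F)[CH2:3][C:9](=O)[O:4]1>>C[C:5](c1ccccc1F)=[CH2:3].O=[C:9]=[O:4]`. The ring holds four atoms, C5, C3, C9 and O4, in that sequence around it, and O4 closes the ring back to C5. C5 carries two groups outside the ring: a methyl group and a benzene ring with fluorine on the carbon next to the point of attachment. With C3 and O4 as its ring neighbours, C5 bears four different substituents and is a stereocentre. C3 is a plain methylene group with two hydrogens. C9 is a carbonyl carbon: it holds a doubly bonded oxygen outside the ring and O4 inside it, so the ring is a cyclic ester.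

Now look at the right-hand side. The ring is gone and two molecules stand in its place. One is `[CH2:3]=[C:5](C)c1ccccc1F`, where C5 and C3 are the two ends of a carbon-carbon double bond. C5 still holds its methyl group and its fluorinated benzene ring, and C3 is now the methylene end of the alkene, with its two hydrogens. The other molecule is `O=[C:9]=[O:4]`, made of C9, O4 and the carbonyl oxygen.

Reading across the arrow, C3-C9 breaks and C5-O4 breaks. These two bonds lie opposite each other in the ring. The remaining two ring bonds survive with a new order: C3-C5 rises to a double bond, and O4-C9 rises to a double bond. Every bond between heavy atoms on the right joins atoms that were already joined on the left. C5 ends with three neighbours, so the stereocentre is gone. O4 goes from two neighbours to one, and C9 goes from three neighbours to two.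

Energies are electronic, at B3LYP-D3(BJ)/def2-SVP; the barrier is counted from the minimum at the reactant end of the path; each number in a solvent rests on single points at the gas-phase geometries and is set against the gas phase; 0.5 kcal/mol or less counts as about the same. The calculation finds a barrier of 33.1 kcal/mol in the gas phase. In the conductor-like model acetonitrile lowers the barrier by 6.9 kcal/mol and toluene lowers it by 3.5 kcal/mol. In SMD acetonitrile lowers the barrier by 6.2 kcal/mol and toluene lowers it by 3.0 kcal/mol. The two continuum models part most for acetonitrile: SMD gives a barrier 0.7 kcal/mol higher than the conductor-like model. Charges are IAO charges. The labelled atoms are C3, C5, C9 and O4 as drawn, and at them C3-C9 breaks, C5-O4 breaks, C3-C5 rises to a double bond and O4-C9 rises to a double bond. Signs aside, the labelled atoms bear 0.22 e more charge at the transition state than at the reactant end of the path. In every 100 of the 2,962 steps computed alike whose labelled atoms bear over 0.10 e more charge, signs aside, at the transition state, acetonitrile in the conductor-like model lowers the barrier in 71, raises it in 9 and leaves it about the same in 20: this step belongs to the 71 with the lower barrier; in SMD acetonitrile lowers this step's barrier.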